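`CO/[CH:7]=[CH:9]/[CH:1]=[CH2:6].O=[N+]([O-])[C:5]#[C:3]C(F)(F)F`

The bonds to be made are C6-C3 and C7-C5, and the reaction as drawn is `CO/[CH:7]=[CH:9]/[CH:1]=[CH2:6].O=[N+]([O-])[C:5]#[C:3]C(F)(F)F>>CO[C@@H:7]1[CH:9]=[CH:1][CH2:6][C:3](C(F)(F)F)=[C:5]1[N+](=O)[O-]`. As drawn, from left to right, this step is a Diels-Alder reaction with an alkyne as the dienophile.

What are the two molecules on the left? The diene `[CH2:6]=[CH:1]/[CH:9]=[CH:7]/OC` is an open chain of four carbons, in the order C7, C9, C1, C6, with its double bonds at C9-C7 and C6-C1. C6 is a methylene end. C7 carries one hydrogen and a methoxy group, and the drawing puts that group and C1 on opposite sides of C9-C7. The alkyne `O=[N+]([O-])[C:5]#[C:3]C(F)(F)F` has its triple bond at C3-C5 and no hydrogen on either carbon. C5 carries a nitro group, whose nitrogen has a formal positive charge and one of whose oxygens has a formal negative charge. C3 carries a trifluoromethyl group.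

What stands on the right? The product `CO[C@@H]1C=CCC(C(F)(F)F)=C1[N+](=O)[O-]` is a single molecule with a six-membered ring of carbons.

Which bonds differ between the two sides? C6-C3 forms and joins the methylene end to the carbon with the trifluoromethyl group. C7-C5 forms and joins the carbon with the methoxy group to the carbon with the nitro group. No bond breaks outright. C9-C7 drops to a single bond, C6-C1 drops to a single bond, C1-C9 rises to a double bond, and C3-C5 drops to a double bond.

What is new at the reacting atoms? C7 is a stereocentre, bonded to the methoxy oxygen, one hydrogen, C9 and C5, and the drawing fixes its configuration.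

Reaction energies are differences between the separate, relaxed molecules of the two sides; both levels are run on one set of geometries, from B3LYP-D3(BJ)/def2-SVP; electronic energies in the gas phase are used throughout. For this step the calculation gives a reaction energy of -78.5 kcal/mol at M06-2X/def2-TZVP and of -81.4 kcal/mol at ωB97M-V/def2-TZVP, a shift of -2.9 kcal/mol. For this class (393 counted steps), shifts run from -4.7 kcal/mol to -2.4 kcal/mol in eight cases of ten, with a median of -3.6 kcal/mol; among those counted, this step lies inside that span. Given a further step of the class, take 3.6 kcal/mol off the value at M06-2X/def2-TZVP, and the result estimates that step's reaction energy at ωB97M-V/def2-TZVP, with a margin of 1.2 kcal/mol, as far as that span reaches from the median; that margin is on the change of level alone. This step by the rule: -78.5 kcal/mol less 3.6 kcal/mol comes to -82.1 kcal/mol, where ωB97M-V/def2-TZVP gives -81.4 kcal/mol; the difference, 0.7 kcal/mol, is inside the margin; if the 3.6 kcal/mol is left out, the gap comes to 2.9 kcal/mol.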